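Look at what is drawn: `CC(=O)Oc1ccc[c:7]([O:2]/[C:8](C(F)(F)F)=[N:5]/C)c1>>CC(=O)Oc1ccc[c:7]([N:5](C)[C:8](C(F)(F)F)=[O:2])c1`. On the left, the ring carbon C7 carries O2, and O2 is joined to C8. C8 carries a trifluoromethyl group and stands double-bonded to N5, and N5 carries a methyl group. An ester group sits on the same ring, meta to C7. Now go to the right side. There C7 carries N5, the methyl group still sits on N5, and C8 is double-bonded to O2. Which bonds must change? C7-N5 forms and C7-O2 breaks, while C8-N5 drops to a single bond and O2-C8 rises to a double bond. As drawn, from left to right, this step is a Chapman rearrangement.

What would you expect from these structures alone? The forecaster pictured the lone pair of N5 attacking C7 on the same side as O2. It reasoned that N5, C8, O2 and C7 would all be engaged at once. The forecaster thought that the trifluoromethyl group would make N5 a poorer nucleophile. It argued that the ester group would offer the ring only mild inductive help. The forecaster concluded that the passage would be costly. The forecaster expected C7-N5 to advance before C7-O2, because the step would begin with attack at C7. The forecaster reasoned that the driving force would pull the transition state toward the reactant side. It argued that the cyclic geometry would keep it near the middle, and it concluded that the transition state would be central. It expected one stage, with a single transition state and no stable intermediate.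

Now follow the path. Here the level is B3LYP-D3(BJ)/def2-SVP in the gas phase, energies are told in electronic energy and a barrier is measured from the minimum at the reactant end of the path, save where something else is named. Charges are IAO charges and bond orders are Wiberg bond orders in the IAO basis. Take C7-N5 and C7-O2: the point at 3% of the stretch of the path in which the bonds change has an electronic energy at B3LYP-D3(BJ)/def2-SVP in the gas phase of 20.4 kcal/mol above the minimum at the reactant end of the path, with 2.25 Å for C7-N5 (bond order 0.06), 1.45 Å for C7-O2 (0.91).

Where does the transition state lie? The transition state is reached at 47% of the stretch of the path in which the bonds change. The blind forecast that the transition state would be central holds: early or late is judged here by the bond orders: on average the two forming and breaking bonds have come 47% of their way at the transition state (early under 40%, late over 60%), which makes it central; the place on the way, in per cent of the stretch, is a second measure.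

How high is the barrier? The calculation gives a 43.2 kcal/mol barrier at ωB97M-V/def2-TZVP//B3LYP-D3(BJ)/def2-SVP in the gas phase, in electronic energy, above the minimum at the reactant end of the path. Beside it stands a 43.2 kcal/mol barrier at B3LYP-D3(BJ)/def2-SVP in the gas phase, in electronic energy, above the minimum at the reactant end of the path. The blind forecast of 39.0 kcal/mol for the barrier in electronic energy above the minimum at the reactant end of the path at B3LYP-D3(BJ)/def2-SVP in the gas phase proved 4.2 kcal/mol too low.

Do the two bonds change together or one after the other? At the transition state, C7-O2 and C7-N5 are about equally far along. Bond by bond, C7-N5 reaches half of its change at 49% of the stretch of the path in which the bonds change, and C7-O2 reaches half of its change at 48% of that stretch. The blind forecast that C7-N5 would change before C7-O2 along the path stays open: the calculation does not settle it.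

As for the shape of the path, the forecast that the path would run in one stage holds: the path has a single stage.

Now look at C7-N5 and C7-O2 once more: the point at 95% of the stretch of the path in which the bonds change has an electronic energy at B3LYP-D3(BJ)/def2-SVP in the gas phase of 7.6 kcal/mol above the minimum at the reactant end of the path, with 1.54 Å for C7-N5 (bond order 0.92), 2.22 Å for C7-O2 (0.05). The path goes on beyond the point at 95% of that stretch: the energy there is still 27.2 kcal/mol above the minimum at the product end of the path. In the calculation, the step has a -19.6 kcal/mol reaction energy at B3LYP-D3(BJ)/def2-SVP in the gas phase, in electronic energy, between the minima at the two ends of the path.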